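`CC[C:8]#[N+:1][N-:5]C.CO[C:6]#[CH:9]>>CC[c:8]1[n:1][n:5](C)[cH:9][c:6]1OC`

`C[N-:5][N+:1]#[C:8]C(F)(F)F.CO[C:6]#[CH:9]>>CO[c:6]1[c:8](C(F)(F)F)[n:1][n:5](C)[cH:9]1`

Taken from left to right as drawn, the one reaction is a 1,3-dipolar cycloaddition of a nitrile imine to an alkyne and so is the other.

The ethyl member and the trifluoromethyl member take the same alkyne, with a methoxy group on C6 and a hydrogen on C9, and in both the nitrile imine has the chain C8, N1, N5 with a methyl group on N5. The left-hand side of each reaction holds these two separate open-chain molecules; the right-hand side holds one molecule, built on a five-membered ring of C8, N1, N5, C9 and C6. Two bonds stand on the right-hand side that the left-hand side does not have: C8-C6 and N5-C9, and these close the ring. C8-N1 and C6-C9 are drawn as triple bonds on the left-hand side and as ring bonds on the right-hand side; as drawn, each of these atom pairs stays bonded, and no bond breaks. One group is changed: the group on C8, an ethyl group in the ethyl member and a trifluoromethyl group in the trifluoromethyl member. It sits directly on an atom whose bonds change, on both sides of the reaction: on the carbon end of C8-N1 on the left-hand side, and on the ring carbon joined to N1 and C6 on the right-hand side. N1 stands between C8 and N5.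

One definition serves both members: right-hand side less left-hand side, taken between the separate, relaxed molecules of the two sides; a difference of 1.0 kcal/mol or less is too close to call; above that, the lower reaction energy is the more negative or less positive one; reactants and products keep the structures optimised at B3LYP-D3(BJ)/def2-SVP, where their harmonic frequencies are computed as well; the level B3LYP-D3(BJ)/def2-SVP and the gas phase are common to the four reaction energies; each free energy is that of ideal gases at 1 atm and 298.15 K; a product that is one molecule has less free motion than the two reactants had, and only the free energy counts that loss of entropy.

In electronic energy the ethyl member shows a reaction energy of -115.5 kcal/mol, the trifluoromethyl member one of -119.6 kcal/mol: the trifluoromethyl member is lower in reaction energy by 4.1 kcal/mol.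

The ethyl member's reaction energy in free energy amounts to -95.6 kcal/mol, the trifluoromethyl member's to -99.7 kcal/mol; the trifluoromethyl member's reaction energy is the lower of the two, by 4.1 kcal/mol.

On paper, the trifluoromethyl member's reaction forwards and the ethyl member's backwards add up to an exchange, whose energy is the trifluoromethyl member's reaction energy less the ethyl member's.

The ethyl member's reaction energy shifts by +19.9 kcal/mol between electronic energy and free energy; the trifluoromethyl member's shifts by +19.9 kcal/mol: the difference stays at -4.1 kcal/mol, the same to the tenth.

In this class, where 114 pairs of 136 reactions are counted, the median sizes are 19.5 kcal/mol for the shift of a reaction energy and 0.4 kcal/mol for the change of a difference; in eight pairs out of ten the change stays at 1.0 kcal/mol or less; 87 pairs can be ranked in electronic energy, and in free energy the ranking is unchanged in 83, reversed in 1 and lost, as too close, in 3; this pair is part of that count.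

In the case of one more pair from this class, the difference in electronic energy serves as the estimate in free energy, to within 1.0 kcal/mol eight times out of ten; in 83 of the 87 ranked pairs the lower member stays the same; for a single reaction energy the median shift is 19.5 kcal/mol, two times the difference's 0.4 kcal/mol or more; what is measured is the change of the kind of energy, not the error of the harmonic treatment.

The rule holds exactly here: the difference is the same to the tenth at both settings; the trifluoromethyl member stays the lower member, in electronic energy and in free energy.

How often such an estimate holds was counted on some computed cases of the class; for further cases it may hold less often.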